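What happens to the barrier of this step when the same geometries are computed with a second kind of calculation, and what should I allow for on a next step of its class?

Begin with the groups on the reacting atoms in the drawing, `C=[CH:6][N:2](O)[C:7](C)=[O:3]>>C=[CH:6][O:3]/[C:7](C)=[N:2]/O`: N2 carries a hydroxy group, C7 carries a methyl group, and C6 carries a methylene end through its double bond. In this step a carbon-oxygen bond forms, a carbon-nitrogen bond breaks, a carbon-nitrogen single bond becomes a double bond and a carbon-oxygen double bond becomes a single bond; the steps of its class, steps that start from one molecule, taken from two public data sets and computed anew, all share this pattern of bonds between the same elements. The sorting looks at the changing bonds and at which of them share an atom, at nothing beyond in the molecule; the members hold up to 10 non-hydrogen atoms.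

Now let us go through the step patiently. The reactant is an amide, and its nitrogen N2 has three neighbours: the hydroxy oxygen, the vinyl carbon C6 and the carbonyl carbon C7. C7 is doubly bonded to O3, and O3 has no other neighbour. N2 and O3 are both joined to C7, so they stand one atom apart. The vinyl group changes its point of attachment from nitrogen to oxygen. C6-O3 forms and C6-N2 breaks. C7-N2 rises to a double bond and C7-O3 drops to a single bond. At the saddle point the reacting atoms C6, N2, C7 and O3 form a ring of four atoms. What is new in the product, `C=[CH:6][O:3]/[C:7](C)=[N:2]/O`, is the oxygen bridge: O3 now links C6 to C7, and N2 bears the hydroxy group and its double bond to C7.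

Gas phase, electronic energies, barriers from the minimum at the reactant end of the path; the geometries come from B3LYP-D3(BJ)/def2-SVP. -2.7 kcal/mol: by so much this step's barrier moves from M06-2X/def2-TZVP, 65.8 kcal/mol, to ωB97M-V/def2-TZVP, 63.1 kcal/mol. That move has a median of -2.3 kcal/mol in its class (122 steps computed alike) and runs from -3.6 kcal/mol to -1.6 kcal/mol in eight of ten: this step lies inside that span. Take the barrier at M06-2X/def2-TZVP of a next step computed alike and add the median of its class; the barrier at ωB97M-V/def2-TZVP should lie within 1.3 kcal/mol of that: in the class itself that held for eight of ten or more of the steps. With nothing added this step's barrier at M06-2X/def2-TZVP lies 2.7 kcal/mol from the one at ωB97M-V/def2-TZVP; the class's median brings it to 63.5 kcal/mol, which is 0.4 kcal/mol off: within the allowance. The 122 steps counted include this step.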